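A: Here is the step as drawn: `c1ccc([C@H](Oc2cc3[nH:2][c:7](c(cc3cc2Cl)[C@H](C)Nc2ccc(C#N)n(C)c2=O)=[O:4])C)nc1.C[OH:9]>>c1cc(n(c(=O)c1N[C@@H](C)c1cc2cc(Cl)c(cc2[n:2][c:7]1[OH:4])O[C@@H](c1ccccn1)C)C)C#N.C[OH:9]`. N2 carries H2 and stands in a ring between C7 and a carbon shared with the chlorine-bearing benzene ring. C7 bears the carbonyl oxygen O4, and the ring carbon on the far side of C7 holds the branched side chain with its amino nitrogen. In methanol, O9 carries H9 and a methyl group.

B: What does that make of the step?

A: What happens here is a proton shift from a nitrogen to the oxygen of the carbonyl group beside it, with methanol carrying the proton.

B: Give me the bonds by label.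

A: O4-H9 forms and H2-O9 forms, while N2-H2 breaks and H9-O9 breaks. C7-O4 becomes a single bond. O9 gives up one hydrogen and takes on another, so methanol is the same molecule on both sides of the arrow.

B: Then the open question is where each hydrogen stands between its two neighbours at the saddle point. Does either one sit nearer to O9?

A: The saddle point shows 1.21 Å for O4-H9 and 1.23 Å for H2-O9 and 1.27 Å for N2-H2 and 1.22 Å for H9-O9 in the transition state.

B: I need the ordinary lengths to compare those with.

A: For the two bonds that break, the calculation gives N2-H2 at 1.02 Å at the start of the path and H9-O9 measuring 0.98 Å in the path's first minimum. For the two that form, it has O4-H9 measuring 0.99 Å at the path's end and H2-O9 measuring 0.98 Å at the path's end.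

B: Lengths differ between nitrogen and oxygen. How much bonding does each hydrogen share with its neighbours?

A: Wiberg bond orders were taken from GFN2-xTB. Around H9 stand a bond order of 0.42 for O4-H9 in the transition structure and a bond order of 0.41 for H9-O9. Around H2 stand a bond order of 0.44 for H2-O9 and a bond order of 0.44 for N2-H2.

B: And the carbonyl group, drawn double on the left and single on the right?

A: Here the computation shows a bond order of 1.33 for C7-O4.

B: Now the energies. How high is the barrier?

A: The source of both geometries and energies is the neural network potential OrbMol v2. The potential approximates ωB97M-V with def2-TZVPD. A small network taught on similar steps at the potential's target DFT level corrected the electronic energies. Numbers mean gas-phase free energy (298 K, 1 atm, Grimme's treatment of low modes), counted from the complex of the two partners. For this step the result is a 13.5 kcal/mol barrier. The start is one located arrangement of the partners, in one conformer, which need not be the lowest.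

B: And where does the step finish?

A: This step carries a 3.7 kcal/mol reaction energy from start to end of the path, where the products remain together as one complex. The thermal terms stem from the uncorrected potential.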